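`Clc1cccc([C@@H:4]2[CH:1]=[CH:11][CH2:8][CH:10]=[CH:5]2)c1`

H4-H8 has to form. H4-C4 and C8-H8 have to break. The reaction as drawn is `Clc1cccc([C@@H:4]2[CH:1]=[CH:11][CH2:8][CH:10]=[CH:5]2)c1>>Clc1cccc(-[c:4]2[cH:1][cH:11][cH:8][cH:10][cH:5]2)c1.[H][H]`. As drawn, from left to right, this step is a loss of dihydrogen from a cyclohexa-1,4-diene to an arene.

What is the reactant? It is `Clc1cccc([CH:4]2[CH:1]=[CH:11][CH2:8][CH:10]=[CH:5]2)c1`, a molecule with two rings. The ring that reacts has six carbons, in the order C4, C1, C11, C8, C10, C5. Its two double bonds are C1-C11 and C10-C5. The saturated ring atoms C4 and C8 stand between them, three ring bonds apart by either route.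

What sits at these two atoms? C4 bears one hydrogen, H4, and an aryl group: a benzene ring with a chlorine meta to the link. C8 is a methylene carbon. It bears H8 and a second hydrogen, which carries no label and stays on C8. C1, C11, C10 and C5 each bear one hydrogen. No bond of the chlorinated ring stands among the bonds that change, and neither does the link from that ring to C4.

Which bonds to hydrogen change? H4-C4 breaks and C8-H8 breaks, one at each saturated ring atom. H4-H8 forms between the two hydrogens so released, and it is the only new bond as drawn.

What happens to the ring bonds? C4-C1 and C4-C5 gain double-bond character, and so do C11-C8 and C8-C10. C1-C11 and C10-C5 drop in bond order from the double bonds of the reactant.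

What is new in the products? The reacting ring is now a benzene ring, so the organic product `Clc1cccc(-[c:4]2[cH:1][cH:11][cH:8][cH:10][cH:5]2)c1` has two linked benzene rings. C4 bears the aryl group and no hydrogen, and C8 bears its one remaining hydrogen. Beside this molecule stands dihydrogen, `[H][H]`.

B3LYP-D3(BJ)/def2-SVP for energies, geometries and harmonic frequencies alike, an ideal gas at 298.15 K and 1 atm; in this class one molecule passes through the saddle point, and barriers count from the reactant at its lowest located minimum. The Gibbs free energy of activation is the electronic barrier plus the changes in zero-point energy and thermal enthalpy, plus the entropy term, which is minus the temperature times the change in entropy.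

This reaction's barrier: 45.3 kcal/mol in electronic energy, 41.3 kcal/mol in free energy; the correction is -4.0 kcal/mol. In the 74 reactions counted for this class the median correction is -4.0 kcal/mol, four in five from -4.3 kcal/mol to -3.5 kcal/mol; here it lies inside that range.

Taking 4.0 kcal/mol off the electronic barrier of each of these reactions gave the one in free energy to within 0.5 kcal/mol in at least four cases in five: the margin to keep. Here: 41.3 kcal/mol with the median correction, 41.3 kcal/mol by the calculation: 0.0 kcal/mol apart, inside the margin.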